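Which bonds change when this diazo compound meets this alkene, and what stands at the atoms that take part?

The groups on and next to the reacting atoms can be read straight off the drawing: `COC(=O)[C:6](C#N)=[N+:5]=[N-:4].C=CC[CH:9]=[CH2:1]>>C=CC[C@H:9]1[C@@:6](C#N)(C(=O)OC)[N:5]=[N:4][CH2:1]1`. As drawn, from left to right, this step is a 1,3-dipolar cycloaddition of a diazo compound to an alkene.

On the left, the diazo compound has C6 as its carbon end, and C6 carries a cyano group and a methyl ester group. A double bond joins C6 to N5, which bears the formal positive charge, and N5 is doubly bonded in turn to the terminal nitrogen N4, which bears the formal negative charge. The second molecule on the left is an open chain of five carbons with a double bond at each end and one methylene group between those double bonds. The double bond that reacts is C9-C1: C1 is a methylene end with two hydrogens, and C9 has one hydrogen and carries the allyl group. On the right stands a single neutral molecule containing a five-membered ring, made up of C6, N5, N4, C1 and C9, with a double bond between N5 and N4. Two bonds are new there: C6-C9 forms, and N4-C1 forms. C6-N5 drops to a single bond, and C9-C1 drops to a single bond.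

One set of geometries, optimised at B3LYP-D3(BJ)/def2-SVP, serves both levels; the comparison is of electronic energies in the gas phase; by reaction energy is meant the difference between the separate, relaxed molecules of the two sides. The reaction energy of this step is -25.8 kcal/mol at B3LYP-D3(BJ)/def2-SVP, -20.2 kcal/mol at B3LYP-D3(BJ)/def2-TZVP; that is a shift of +5.6 kcal/mol. Over 719 counted steps of this class, the shift has its median at +4.7 kcal/mol; +3.8 kcal/mol to +6.3 kcal/mol holds eight of ten; this step, one of those counted, lies inside that span. Given a further step of the class, add 4.7 kcal/mol to the value at B3LYP-D3(BJ)/def2-SVP, and the result estimates that step's reaction energy at B3LYP-D3(BJ)/def2-TZVP, usually to within 1.6 kcal/mol (how far that span reaches from its median); that margin is on the change of level alone. Applied to this step, the rule turns -25.8 kcal/mol into -21.1 kcal/mol (plus 4.7 kcal/mol); the value computed at B3LYP-D3(BJ)/def2-TZVP is -20.2 kcal/mol, 0.9 kcal/mol away, inside the margin.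

How often such an estimate holds was counted on some computed cases of the class; for further cases it may hold less often.

B3LYP-D3(BJ)/def2-TZVP puts this step's reaction energy too high: on the same geometries ωB97M-V/def2-TZVP gives -30.8 kcal/mol.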